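Student: Which bond has to form when this chain closes, and how far has it come at the saddle point?

Tutor: Start with the drawing, left side and right side: `C[C:3]#[N+:6][CH-:1]/[C:8](C1CCCC1)=[N:5]/C>>C[c:3]1[n:6][cH:1][c:8](C2CCCC2)[n:5]1C`. As drawn, from left to right, this step is a ring closure of a C-imidoyl nitrile ylide to an imidazole.

Read the left side atom by atom. C3 carries a methyl group and a triple bond to N6, and N6 bears the formal plus charge. N6 is joined to C1, a carbon with one hydrogen and the formal minus charge. C1 is joined to C8, which carries the cyclopentyl ring and a double bond to N5. N5 carries the second methyl group.

Now the right side. The drawn product holds a five-membered ring, and it shows no formal charges. Its ring atoms run C3, N6, C1, C8, N5. The two ends of the chain, C3 and N5, are joined there, so C3-N5 forms, and that is the one new bond. One methyl group stays on C3, the other stays on N5, and the cyclopentyl ring stays on C8. No bond breaks outright, yet the bonds along the chain have to change their character.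

That leaves several open questions. How far apart are C3 and N5 at the saddle point? What has happened to the bonds between them? Has charge moved between the two ends? And what does the closure cost?

Take the distance. In the optimised structure of the saddle point we find C3-N5 measuring 2.65 Å at the transition state, and the ring of the product has C3-N5 measuring 1.38 Å at the product end of the path.

For the next questions we need a definition: the bond orders are of Wiberg's kind, in the IAO basis and the charges are IAO charges, at B3LYP-D3(BJ)/def2-SVP. How much of the new bond exists at that point? The structure has a bond order of 0.16 for C3-N5 at the transition state, and C3-N5 stands at 7% of its change in bond order. The saddle point is early.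

The chain bonds at that point carry a bond order of 2.07 for C3-N6 at the transition state, a bond order of 1.13 for C1-C8 and a bond order of 1.73 for C8-N5.

Now the charges on the two ends. C3 carries a charge of 0.02 e on C3 at the reactant end of the path and then a charge of 0.07 e on C3 at the transition state. N5 carries a charge of -0.33 e on N5 at the reactant end of the path and then a charge of -0.33 e on N5 at the transition state.

Last comes the energy. For everything that follows, the level is ωB97M-V/def2-TZVP//B3LYP-D3(BJ)/def2-SVP in the gas phase and the energies are given in free energy (harmonic, 1 M), unless something else is named; a barrier is counted from the minimum at the reactant end of the path. How high is the climb from the open chain to this saddle point? The calculation gives a 2.0 kcal/mol barrier in free energy (harmonic, 1 M) above the minimum at the reactant end of the path at ωB97M-V/def2-TZVP//B3LYP-D3(BJ)/def2-SVP in the gas phase.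

And where does the step end? The closure to the ring comes with a reaction energy of -63.1 kcal/mol in free energy (harmonic, 1 M) between the minima at the two ends of the path at ωB97M-V/def2-TZVP//B3LYP-D3(BJ)/def2-SVP in the gas phase.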